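`c1ccc([C:9]#[N+:6][S-:8])cc1.FC(F)(F)C[C:1]#[CH:5]>>FC(F)(F)C[c:1]1[c:9](-c2ccccc2)[n:6][s:8][cH:5]1`

`c1ccc([C:9]#[N+:6][S-:8])cc1.c1ccc(C[C:1]#[CH:5])nc1>>c1ccc(-[c:9]2[n:6][s:8][cH:5][c:1]2Cc2ccccn2)cc1`

Taken from left to right as drawn, each of the two reactions is a 1,3-dipolar cycloaddition of a nitrile sulfide to an alkyne.

The trifluoromethyl member and the 2-pyridyl member both begin from the same nitrile sulfide, a chain of S8, N6 and C9 with a phenyl ring on C9, a formal negative charge on S8 and a formal positive charge on N6. The second molecule on each left-hand side is a terminal alkyne: C5 carries a hydrogen, and C1 carries a methylene carbon. Each right-hand side is a single molecule with a five-membered ring of one sulfur, one nitrogen and three carbons. Around this ring the atoms stand in the order C9, N6, S8, C5, C1. The right-hand side has two new bonds: C9-C1 forms and S8-C5 forms. The triple bonds C9-N6 and C1-C5 of the left-hand side appear as ring bonds on the right-hand side, and the two formal charges are gone. The one group that changes is the substituent on the methylene carbon: a trifluoromethyl group in the trifluoromethyl member, and in the 2-pyridyl member a 2-pyridyl group, bound through the ring carbon next to the pyridine nitrogen. On the left-hand and right-hand sides alike, this group stands one carbon away from C1.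

Lower means more negative or less positive, and a lower member is named only where the two differ by more than 1.0 kcal/mol; one definition serves both members: right-hand side less left-hand side, taken between the separate, relaxed molecules of the two sides; in the solvent model no structure is relaxed again: reactants and products stand as optimised in the gas phase; the reaction energies compared are electronic ones, from the single level B3LYP-D3(BJ)/def2-SVP.

In the gas phase, -80.6 kcal/mol is computed as the reaction energy of the trifluoromethyl member, -79.0 kcal/mol as that of the 2-pyridyl member, so that the trifluoromethyl member lies 1.6 kcal/mol lower.

For the reaction energy in a conductor-like polarizable continuum model of toluene the calculation returns -78.6 kcal/mol for the trifluoromethyl member and -77.6 kcal/mol for the 2-pyridyl member, 1.0 kcal/mol from each other: no lower member is named.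

The difference, the 2-pyridyl member's reaction energy less the trifluoromethyl member's, is what a formal exchange would cost or give: the 2-pyridyl member's reaction forwards together with the trifluoromethyl member's backwards.

From the gas phase to the conductor-like model of toluene, +2.0 kcal/mol is the shift of the trifluoromethyl member's reaction energy and +1.4 kcal/mol that of the 2-pyridyl member's; the difference was +1.6 kcal/mol and becomes +1.0 kcal/mol: a change of 0.6 kcal/mol.

For 434 counted pairs from 325 reactions of the class, one reaction energy shifts by 1.8 kcal/mol and a pair's difference by 0.2 kcal/mol (median sizes); in eight pairs out of ten the difference changes by 0.5 kcal/mol at most; of 229 pairs with a lower member in the gas phase, that member is still the lower in the conductor-like model of toluene in 209, the other one in none, and the call is too close in 20; this pair was itself counted for the class.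

Looking ahead to the next pair of this class, no correction is applied: the difference in the gas phase is taken over in the conductor-like model of toluene, and eight times out of ten that misses by 0.5 kcal/mol or less; of the 229 ranked pairs the ranking survives in 209; single reaction energies are shifted at least twice as much, 1.8 kcal/mol against 0.2 kcal/mol in the median; the 0.5 kcal/mol reflects how the differences scatter, not how accurate the continuum model is.

For this pair the rule is off by 0.6 kcal/mol, a miss outside the 0.5 kcal/mol that covers eight pairs in ten; and a ranking is possible in the gas phase (the trifluoromethyl member lower) but not in the conductor-like model of toluene.

How often such an estimate holds was counted on some computed cases of the class; for further cases it may hold less often.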